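Before trusting any barrier, look at what is drawn. In `C=C[C:9](C(=O)OC)=[N+:2]=[N-:4]` the carbon C9 carries a vinyl group and a methyl ester group, and it is joined to N2, which bears the formal positive charge; the terminal N4 bears the negative one. The other molecule, `C1[CH:1]=[CH:6]1`, is a ring of three carbons whose double bond is C1-C6, each of these two atoms holding one hydrogen and both tied to the same methylene carbon.

What has to happen to reach `C=C[C@:9]1(C(=O)OC)[N:2]=[N:4][C@H:6]2C[C@@H:1]12`? C9-C1 forms and N4-C6 forms. C9-N2 drops to a single bond, and C1-C6 drops to a single bond as well. The product keeps the small carbon ring and joins to it a new ring that contains C9, N2, N4, C6 and C1; vinyl and ester groups remain on C9. At the saddle point the reacting atoms form a ring of five atoms, and the ester carbonyl group is s-trans to the reacting C9-N2 double bond.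

How high is the barrier, and what must be fixed before a number means anything? A convention comes before any energy: barriers are counted from the separated molecules; unless something else is named they are given in electronic energy, in the gas phase, at B3LYP-D3(BJ)/def2-SVP. The saddle point and the minima on both sides were optimised at B3LYP-D3(BJ)/def2-SVP; every other level named below is a single point on those structures.

That leaves the sceptic's real question: how much of a quoted barrier belongs to the level chosen? Take the levels one at a time, starting from the geometry's own. What does the other small-basis level do? In the calculation, going from B3LYP-D3(BJ)/def2-SVP to B3LYP/6-31G(d)//B3LYP-D3(BJ)/def2-SVP, in electronic energy in the gas phase, raises the barrier, counted from the separated molecules, by 7.1 kcal/mol (this shift includes the effect of dropping the dispersion correction). What does the triple-zeta basis do when the rest of the geometry's level is kept? Here going from B3LYP-D3(BJ)/def2-SVP to B3LYP-D3(BJ)/def2-TZVP//B3LYP-D3(BJ)/def2-SVP, in electronic energy in the gas phase, raises the barrier, counted from the separated molecules, by 3.1 kcal/mol. And what comes of the last level of the set? For it, going from B3LYP-D3(BJ)/def2-SVP to ωB97X-D/def2-TZVP//B3LYP-D3(BJ)/def2-SVP, in electronic energy in the gas phase, raises the barrier, counted from the separated molecules, by 6.7 kcal/mol.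

Now the barriers themselves, in the same order of levels after the geometry's own: keeping the structures of the saddle point and of the minima on both sides as B3LYP-D3(BJ)/def2-SVP gave them, the barrier in electronic energy above the separated molecules in the gas phase is 8.1 kcal/mol at B3LYP-D3(BJ)/def2-SVP, 15.2 kcal/mol at B3LYP/6-31G(d), 11.2 kcal/mol at B3LYP-D3(BJ)/def2-TZVP and 14.8 kcal/mol at ωB97X-D/def2-TZVP.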